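Look at the board with me: one starting structure, two ways out. You have `O=C1C=C[C@@]1(F)C1CC1`, a four-membered ring ketone with a fluorine and a cyclopropyl group on a single ring carbon. The labelled form is `O=[C:2]1[CH:8]=[CH:4][C@@:6]1(F)C1CC1`. C2 is the carbonyl carbon and C6 is the carbon with the two substituents. C8 and C4 are the two carbons of the ring double bond, with C8 next to C2 and C4 next to C6.

What has to happen when the ring opens? C2-C6 breaks. C2-C8 rises to a double bond, and the carbonyl carbon ends up at the centre of a ketene. C4-C6 rises to a double bond as well, and C8-C4 drops to a single bond. Here is the whole change on the Z-alkene path: `O=[C:2]1[CH:8]=[CH:4][C@@:6]1(F)C1CC1>>O=[C:2]=[CH:8]/[CH:4]=[C:6](\F)C1CC1`. And here it is on the E-alkene path: `O=[C:2]1[CH:8]=[CH:4][C@@:6]1(F)C1CC1>>O=[C:2]=[CH:8]/[CH:4]=[C:6](/F)C1CC1`.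

Do you see the difference? The list of changing bonds is the same for both. What separates them is the name of the new double bond at C6: one path ends in the Z-alkene `O=[C:2]=[CH:8]/[CH:4]=[C:6](\F)C1CC1`, the other in the E-alkene `O=[C:2]=[CH:8]/[CH:4]=[C:6](/F)C1CC1`. Fluorine and cyclopropyl stay on C6 in both products.

That leaves you with some open questions. How far has the ring opened at each transition state? How high is each barrier, counted from the shared reactant? And how do the two products compare?

Start with the geometry. For any talk of how far a bond has come, bond orders are Wiberg bond orders in the IAO basis, at B3LYP-D3(BJ)/def2-SVP. Follow the Z-alkene path to its saddle point, and you meet C2-C6 measuring 2.11 Å at the Z-alkene transition state. Now take the E-alkene path, whose saddle point has C2-C6 measuring 2.10 Å at the E-alkene transition state.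

Next come the heights, and with them the convention: unless something else is named, an energy here is an electronic energy at ωB97M-V/def2-TZVP on geometries from B3LYP-D3(BJ)/def2-SVP in the gas phase, and a barrier is counted from the reactant at its lowest located minimum. How high are the two barriers? In the calculation, going from the Z-alkene path to the E-alkene path lowers the barrier in electronic energy above the reactant at its lowest located minimum at ωB97M-V/def2-TZVP//B3LYP-D3(BJ)/def2-SVP in the gas phase by 7.7 kcal/mol, from 36.2 kcal/mol to 28.5 kcal/mol. Put side by side, the E-alkene path is favoured over the Z-alkene path, of the paths computed.

What sets the two transition states apart? Take the bond that breaks: C2-C6 at the Z-alkene transition state, 2.11 Å, and that bond at the E-alkene transition state, 2.10 Å, are about the same. And where do they stand on the way from reactant to product? The computed result is that the transition state is central in both paths.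

What about the products? The reaction energy in electronic energy between the separate, relaxed molecules of the two sides at ωB97M-V/def2-TZVP//B3LYP-D3(BJ)/def2-SVP in the gas phase on the E-alkene path, -3.0 kcal/mol, is higher than that on the Z-alkene path, -5.8 kcal/mol.

You can judge for yourself how much the barriers hang on the method. Set the barriers from the method that produced the geometries beside those you have already seen: the barrier in electronic energy above the reactant at its lowest located minimum at B3LYP-D3(BJ)/def2-SVP in the gas phase on the Z-alkene path, 31.8 kcal/mol, is higher than that on the E-alkene path, 24.6 kcal/mol.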